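Look at the groups on this ring before anything else, class: a methyl group on one carbon of the ring double bond, a methylene carrying an ester group on the other, and two oxygens on the sulfur: `COC(=O)C[C:3]1=[C:1](C)[CH2:8][S:7](=O)(=O)[CH2:2]1>>COC(=O)C[C:3]([C:1](C)=[CH2:8])=[CH2:2].O=[S:7]=O`. As drawn, from left to right, this step is a cheletropic loss of sulfur dioxide from a 3-sulfolene to a diene.

What exactly do you have on the left? The reactant is `COC(=O)C[C:3]1=[C:1](C)[CH2:8][S:7](=O)(=O)[CH2:2]1`, a ring of five atoms, and you can walk around it as S7, C2, C3, C1 and C8, then back to S7. Now take the atoms one at a time. S7 carries its two oxygens and has a carbon on each side, C2 and C8. Both of those carbons are plain methylene groups, with hydrogens and nothing else on them. C1 and C3 are joined by the one carbon-carbon double bond of the ring. C1 carries the methyl group. C3 carries the side chain: one methylene, then the carbonyl carbon of a methyl ester. What stands next to what, then? C8 is the neighbour of the methyl-bearing C1, and C2 is the neighbour of C3, the carbon with the ester side chain.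

What leaves? S7 goes with both of its oxygens, as sulfur dioxide, `O=[S:7]=O`. Which bonds does that cost? Two bonds break, C8-S7 and C2-S7, and both of them are bonds to the same sulfur. What happens to the four carbons left behind? C8-C1 rises to a double bond, C3-C2 rises to a double bond, and C1-C3 drops to a single bond. You can read the result on the right: the diene `[CH2:8]=[C:1](C)[C:3](=[CH2:2])CC(=O)OC`, a chain running C8, C1, C3, C2, with a methylene end at each terminus. The methyl group is still on C1 and the side chain is still on C3, and the ester group is the same on both sides of the arrow. Now put the question to the path that runs through this step: at the saddle point, how far have C8-S7 and C2-S7 come?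

How far a bond has come means the share that it has made of its change in Wiberg bond order between the path's two ends; energies are electronic, at B3LYP-D3(BJ)/def2-SVP, in the gas phase, counted from the minimum at the reactant end of the path. 18.7 kcal/mol up to the saddle point, +1.4 kcal/mol from end to end of the path. At the saddle point C8-S7 measures 2.41 Å (bond order 0.30) and C2-S7 measures 2.21 Å (bond order 0.40). The 408 steps of its class, computed alike, have a median of 54% for how far the two breaking bonds have come at the saddle point, and eight of ten lie between 50% and 58%; here it is 54% on the mean: this step lies inside that span. These steps split at their median reaction energy, +1.1 kcal/mol: the half with the lower reaction energies has its saddle points at a median of 54%, the other half at 55%: within a point of each other: in this class the two halves do not part; this step is of the half with the higher reaction energies. Three classes computed alike, in the order of their median reaction energies, each with that median and with the median of how far the bonds have come at its saddle points: 273 steps of the kind a 1,3-dipolar cycloaddition of a nitrile imine to an alkene: -56.0 kcal/mol, 23%; 162 steps of the kind a [3,3]-sigmatropic rearrangement of an allylic cyanate or thiocyanate to an isocyanate or isothiocyanate: -29.8 kcal/mol, 38%; this step's own class, 408 steps: +1.1 kcal/mol, 54%. Within 4 points of the median of this step's class: there lie eight of ten or more of its steps, and so much a next step of the class has to allow for. With the geometries unchanged, a better level, ωB97M-V/def2-TZVP, gives this step a barrier of 33.3 kcal/mol. For steps of this kind ωB97M-V/def2-TZVP puts the reaction energy about 13 kcal/mol higher than B3LYP-D3(BJ)/def2-SVP does, which would make it about +14 kcal/mol for this step. At ωB97M-V/def2-TZVP the median reaction energy for this step's class would be about +14 kcal/mol in place of +1.1 kcal/mol.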